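In `C[C:2](C)=[CH:9][CH:1]=[O:4].c1coc([CH:3]=[CH2:6])c1>>C[C:2]1(C)[CH:9]=[CH:1][O:4][CH2:6][C@@H:3]1c1ccco1`, C2 carries two methyl groups and is joined to C9, and C9 is joined to the aldehyde carbon C1 with its oxygen O4. In the other molecule, C3 carries a furyl group and C6 is a methylene end. Two bonds form, C2-C3 and O4-C6, and the product holds a new six-membered ring. C2-C9, C1-O4 and C3-C6 each drop to a single bond, and C9-C1 rises to a double bond. As drawn, from left to right, this step is a hetero-Diels-Alder reaction of a heterodiene with an alkene.

From the structures one would expect the two methyl groups on C2 to raise the barrier at the new C2-C3 bond. The forecaster reasoned that the furyl group on C3 would stabilise a partial positive charge there and lower the barrier somewhat. The forecaster expected the product to lie below the separated molecules because both new sigma bonds replace pi bonds. It reasoned that the carbon-oxygen exchange would pay less than a carbon-carbon one. The forecaster thought the loss of the enal's conjugation would also trim the gain. The release should therefore stay smaller than in an all-carbon case.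

Unless something else is named, barriers are counted from the separated molecules and given in electronic energy, in the gas phase, at ωB97M-V/def2-TZVP//B3LYP-D3(BJ)/def2-SVP. This step's numbers are for its exo transition state. The calculation gives a 30.3 kcal/mol barrier at ωB97M-V/def2-TZVP//B3LYP-D3(BJ)/def2-SVP in the gas phase, in electronic energy, above the separated molecules. On the height of this climb, the blind forecast of 22.0 kcal/mol for the barrier in electronic energy above the separated molecules at ωB97M-V/def2-TZVP//B3LYP-D3(BJ)/def2-SVP in the gas phase turned out 8.3 kcal/mol too low.

Zero-point energy is the vibrational energy that a molecule keeps even in its lowest state. Including it brings a 32.3 kcal/mol barrier at ωB97M-V/def2-TZVP//B3LYP-D3(BJ)/def2-SVP in the gas phase, in electronic energy with zero-point energy, above the separated molecules. Enthalpy brings a 31.2 kcal/mol barrier at ωB97M-V/def2-TZVP//B3LYP-D3(BJ)/def2-SVP in the gas phase, in enthalpy, above the separated molecules. Passing to free energy, the count arrives at a 46.5 kcal/mol barrier at ωB97M-V/def2-TZVP//B3LYP-D3(BJ)/def2-SVP in the gas phase, in free energy (harmonic, 1 atm), above the separated molecules. The treatment of the low modes leads to a 46.9 kcal/mol barrier at ωB97M-V/def2-TZVP//B3LYP-D3(BJ)/def2-SVP in the gas phase, in free energy (low modes after Grimme, 1 atm), above the separated molecules. The other standard state brings a 44.6 kcal/mol barrier at ωB97M-V/def2-TZVP//B3LYP-D3(BJ)/def2-SVP in the gas phase, in free energy (harmonic, 1 M), above the separated molecules and, with the low modes treated in the same way, a 45.0 kcal/mol barrier at ωB97M-V/def2-TZVP//B3LYP-D3(BJ)/def2-SVP in the gas phase, in free energy (low modes after Grimme, 1 M), above the separated molecules.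

The count can also begin at the complex that the two molecules form. From that starting point the computed path shows a 35.2 kcal/mol barrier at ωB97M-V/def2-TZVP//B3LYP-D3(BJ)/def2-SVP in the gas phase, in electronic energy, above the complex of the two partners. The same start in free energy yields a 40.8 kcal/mol barrier at ωB97M-V/def2-TZVP//B3LYP-D3(BJ)/def2-SVP in the gas phase, in free energy (harmonic, 1 M), above the complex of the two partners.

The path ends with a reaction energy of -21.4 kcal/mol at ωB97M-V/def2-TZVP//B3LYP-D3(BJ)/def2-SVP in the gas phase, in electronic energy, between the minima at the two ends of the path. The same two minima show a reaction energy of -15.9 kcal/mol at B3LYP-D3(BJ)/def2-SVP in the gas phase, in electronic energy, between the minima at the two ends of the path. The two sides show a reaction energy of -26.3 kcal/mol at ωB97M-V/def2-TZVP//B3LYP-D3(BJ)/def2-SVP in the gas phase, in electronic energy, between the separate, relaxed molecules of the two sides. The blind forecast of -16.0 kcal/mol for the reaction energy in electronic energy between the separate, relaxed molecules of the two sides at ωB97M-V/def2-TZVP//B3LYP-D3(BJ)/def2-SVP in the gas phase turned out 10.3 kcal/mol too high.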